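`O=[C:3]=[CH:7]Cl.N#Cc1cccc([CH:5]=[O:8])c1>>N#Cc1cccc([C@@H:5]2[C@@H:7](Cl)[C:3](=O)[O:8]2)c1`

`O=[C:3]=[CH:7]F.N#Cc1cccc([CH:5]=[O:8])c1>>N#Cc1cccc([C@@H:5]2[C@@H:7](F)[C:3](=O)[O:8]2)c1`

The two reactions shown share their class: either one, taken from left to right as drawn, is a [2+2] cycloaddition of a ketene with a carbonyl compound to a beta-lactone.

The chloro member and the fluoro member share one aldehyde on the left-hand side: a benzene ring with a cyano group and, meta to it, a formyl group whose carbon is C5 and whose oxygen is O8. Beside it stands a ketene, in which C3 carries the terminal oxygen in a double bond and is doubly bonded to C7 as well; C7 carries one hydrogen and the halogen. The right-hand side of each reaction is one molecule, a beta-lactone with a four-membered ring. That ring runs C5, C7, C3, O8 and back to C5, with the aryl group on C5, the halogen on C7 and an exocyclic carbonyl oxygen on C3. Two bonds form, C7-C5 and C3-O8, and neither has a counterpart on the left-hand side. C7-C3 drops to a single bond, and C5-O8 drops to a single bond. The one group changed from member to member is that halogen: a chlorine atom in the chloro member, a fluorine atom in the fluoro member. On both sides of each reaction it stands directly on C7, an atom whose bonds change.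

One definition serves both members: right-hand side less left-hand side, taken between the separate, relaxed molecules of the two sides; gas phase and electronic energy are common to the four reaction energies; reactants and products keep the structures optimised at B3LYP-D3(BJ)/def2-SVP, at whichever level their energy is computed; which member has the lower, that is the more negative, reaction energy is said only for differences above 1.0 kcal/mol. Taken at B3LYP-D3(BJ)/def2-SVP, the reaction energy is -33.1 kcal/mol in the chloro member's case and -39.6 kcal/mol in the fluoro member's; the difference comes to 6.5 kcal/mol, and the lower value belongs to the fluoro member. The chloro member's reaction energy at B3LYP-D3(BJ)/def2-TZVP amounts to -27.8 kcal/mol, the fluoro member's to -34.3 kcal/mol; the two differ by 6.5 kcal/mol, with the fluoro member the lower. On paper, the fluoro member's reaction forwards and the chloro member's backwards add up to an exchange, whose energy is the fluoro member's reaction energy less the chloro member's. From B3LYP-D3(BJ)/def2-SVP to B3LYP-D3(BJ)/def2-TZVP, +5.3 kcal/mol is the shift of the chloro member's reaction energy and +5.3 kcal/mol that of the fluoro member's: the difference stays at -6.5 kcal/mol, the same to the tenth. For 461 pairs from 357 reactions of the class, the median sizes are 6.2 kcal/mol for the shift of a reaction energy and 0.4 kcal/mol for the change of a difference; in eight pairs out of ten the change stays at 1.1 kcal/mol or less; ranking is possible at B3LYP-D3(BJ)/def2-SVP for 393 pairs: at B3LYP-D3(BJ)/def2-TZVP the ranking comes out the same in 382, opposite in none, too close to call in 11; this pair was itself counted. If the pair is a new one of this class, carry the difference at B3LYP-D3(BJ)/def2-SVP over unchanged; eight times out of ten the difference at B3LYP-D3(BJ)/def2-TZVP lies within 1.1 kcal/mol of that; the lower member stays the lower in 382 of 393 pairs that can be ranked; one reaction energy alone shifts by 6.2 kcal/mol in the median, at least double the 0.4 kcal/mol of a difference; agreement between the two settings is counted; the accuracy of either level is a separate matter. The rule holds exactly here: the difference is the same to the tenth at both settings; at B3LYP-D3(BJ)/def2-SVP as at B3LYP-D3(BJ)/def2-TZVP, the lower reaction energy belongs to the fluoro member.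

How often such an estimate holds was counted on some computed cases of the class; for further cases it may hold less often.

On the same geometries the more reliable ωB97M-V/def2-TZVP gives reaction energies of -34.7 kcal/mol for the chloro member and -41.6 kcal/mol for the fluoro member.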